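The forecaster could see the drawn structures and the list of bonds that change; it could see no number of the calculation. The step as drawn is `CO[C:1]1=[C:9](C=O)[CH2:4][C:5](=O)[O:3][CH2:6]1>>CO[C:1]([C:9](C=O)=[CH2:4])=[CH2:6].O=[C:5]=[O:3]`. As drawn, from left to right, this step is a retro-hetero-Diels-Alder loss of carbon dioxide from a 3,6-dihydro-2-pyranone to a diene.

The reactant has a six-membered ring. Going round it, one meets C1, C9, C4, C5, O3 and C6 in turn. C1 and C9 share the ring double bond, with a methoxy group on C1 and a formyl group on C9. C4 and C6 are the two methylene carbons of the ring, and C5 carries the carbonyl oxygen. Two bonds break, C4-C5 and C6-O3, and that releases C5 and O3 as carbon dioxide. C4-C9 rises to a double bond, C1-C6 rises to a double bond, O3-C5 rises to a double bond, and C9-C1 drops to a single bond. The diene left behind runs over C6, C1, C9 and C4, and it keeps both of its groups.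

From these structures the forecaster reasoned that the step would pass through one cyclic transition state with no intermediate. It reasoned that six ring electrons would reorganise there. The forecaster argued, mistakenly, that the formyl group on C9 could accept negative character developing at C4 as C4-C5 lengthens; C9 is the middle carbon of the allyl unit, so resonance would carry such a charge to C1 and not into the formyl group. The forecaster thought the methoxy group on C1 would help less on the side of C6. It concluded that C4-C5 should be the more advanced of the two breaking bonds, with the carbon-oxygen bond lagging. The forecaster judged this loss of carbon dioxide to be thermally demanding. It reasoned that the polarity of the leaving unit would weaken the stabilisation of the cyclic arrangement. It expected the transition state to be central, with both breaking bonds stretched and neither severed.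

The optimised structure has a single imaginary frequency of 589i cm-1, and the path runs in one stage. Energies come in at this point. Unless something else is named, an energy here is an electronic energy at ωB97M-V/def2-TZVP on geometries from B3LYP-D3(BJ)/def2-SVP in the gas phase, and a barrier is counted from the reactant at its lowest located minimum. The balance of the step is a reaction energy of -0.9 kcal/mol in electronic energy between the separate, relaxed molecules of the two sides at ωB97M-V/def2-TZVP//B3LYP-D3(BJ)/def2-SVP in the gas phase. Over that path the calculation has a barrier in electronic energy above the reactant at its lowest located minimum at ωB97M-V/def2-TZVP//B3LYP-D3(BJ)/def2-SVP in the gas phase that comes to 52.4 kcal/mol. The blind forecast of 37.0 kcal/mol for the barrier in electronic energy above the reactant at its lowest located minimum at ωB97M-V/def2-TZVP//B3LYP-D3(BJ)/def2-SVP in the gas phase was 15.4 kcal/mol too low.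

The geometry comes next, beginning with the carbon-carbon bond of the ring that opens. The calculation pairs a C4-C5 distance of 1.51 Å at the reactant end of the path with a C4-C5 distance of 1.74 Å at the transition state. The forecast of 2.25 Å for C4-C5 was 0.51 Å too long. The carbon-oxygen bond on the far side of the departing unit is the other one to examine. Its numbers are a C6-O3 distance of 1.42 Å at the reactant end of the path and a C6-O3 distance of 2.19 Å at the transition state. The forecast of 2.05 Å for C6-O3 was 0.14 Å too short, which counts as a hit.

By bond order is meant the Wiberg bond order in the IAO basis, by charge the IAO charge, at B3LYP-D3(BJ)/def2-SVP. The two bonds on their way out stand at C4-C5 with a bond order of 0.64 at the transition state and C6-O3 with a bond order of 0.30. Within the emerging diene the computed structure has C4-C9 with a bond order of 1.26, C1-C6 with a bond order of 1.41 and C9-C1 with a bond order of 1.31. The departing unit has O3-C5 with a bond order of 1.49. C4-C5 has made 35% of its change in bond order, and C6-O3 has made 69% of its change in bond order. The forecast that C4-C5 would be the more advanced of the two does not hold. The motion across the barrier can be read as well: of the stretching of the two breaking bonds in the imaginary mode, C4-C5 makes up 59%. Along the path C4-C5 lags behind C6-O3. For the step as a whole the calculation assigns a synchronicity of 0.67 at the transition state, and on average the two breaking bonds stand at 52% of their change in bond order at the transition state. The blind forecast that the transition state would be central holds: this is a central transition state.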